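`CCc1cccc([C:2]#[N+:1][S-:4])c1.Br[C:6]#[CH:3]`

The bonds to be made are C2-C6 and S4-C3, in the reaction `CCc1cccc([C:2]#[N+:1][S-:4])c1.Br[C:6]#[CH:3]>>CCc1cccc(-[c:2]2[n:1][s:4][cH:3][c:6]2Br)c1`. As drawn, from left to right, this step is a 1,3-dipolar cycloaddition of a nitrile sulfide to an alkyne. On the left stand two molecules. One partner, `CCc1cccc([C:2]#[N+:1][S-:4])c1`, is the nitrile sulfide: C2 carries a benzene ring and is joined by a triple bond to N1, which bears a formal positive charge, while the terminal S4 bears a formal negative charge. An ethyl group sits on that benzene ring, meta to the ring carbon that carries C2. The other partner, `[CH:3]#[C:6]Br`, is bromoethyne, with a triple bond between C6, which bears the bromine, and C3, which bears the hydrogen. On the right stands a single molecule, `CCc1cccc(-[c:2]2[n:1][s:4][cH:3][c:6]2Br)c1`, an uncharged isothiazole whose five-membered ring consists of C2, N1, S4, C3 and C6. The new bond C2-C6 joins the aryl-bearing carbon to the bromine-bearing carbon, and the new bond S4-C3 joins the sulfur to the hydrogen-bearing carbon. No atom leaves either reactant, and no bond breaks as drawn. In a Kekulé drawing of the ring, C2-N1 and C6-C3 each drop from a triple to a double bond. The comparison is of electronic energies in the gas phase; by reaction energy is meant the difference between the separate, relaxed molecules of the two sides; only the level of the energy changes: the geometries are those of B3LYP-D3(BJ)/def2-SVP. For this step the calculation gives a reaction energy of -82.9 kcal/mol at B3LYP-D3(BJ)/def2-SVP and of -80.9 kcal/mol at B3LYP-D3(BJ)/def2-TZVP, a shift of +2.0 kcal/mol. Within the class, over 396 counted steps, the median shift is +3.0 kcal/mol, with eight of ten between +1.8 kcal/mol and +4.3 kcal/mol; this step is among those counted and lies inside that span. With a further step of this class in hand, add 3.0 kcal/mol to the value at B3LYP-D3(BJ)/def2-SVP, and the result estimates its reaction energy at B3LYP-D3(BJ)/def2-TZVP; the margin is 1.3 kcal/mol (how far the span above reaches from its median); the margin is on the shift between the two levels alone, not on how accurate either level is. Worked on this step, -82.9 kcal/mol plus 3.0 kcal/mol makes -79.9 kcal/mol; the calculation at B3LYP-D3(BJ)/def2-TZVP has -80.9 kcal/mol; the difference, 1.0 kcal/mol, is inside the margin.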